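The bonds that have to be made and broken are read off the named atoms of `[H]/[N:8]=[CH:7]\N.O[C:6]1([OH:1])C[CH2:4]1>>N[CH:7]([NH2:8])[CH2:4]C[C:6](O)=[O:1]`. Its class: steps of two public data sets, computed anew, in which bonds between the same elements form, break and change their order in the same pattern.

C7-C4 and N8-H1 form. C4-C6 and O1-H1 break. C6-O1 and C7-N8 are the two bonds that stay in place and change their order.

What are the two molecules that carry these atoms? The first is formamidine. Its carbon, C7, bears one hydrogen and an amino group and has a double bond to N8, and N8 bears one hydrogen. The second is a cyclopropane with two hydroxyl groups on one ring carbon. Its three-membered ring consists of C6, C4 and an unlabelled methylene carbon. C6 bears both hydroxyl groups, and O1 with its hydrogen H1 is one of them. C4 is a methylene carbon of the ring and bears two hydrogens.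

What becomes of the ring? C4-C6 breaks, and the three-membered ring opens. C4 is now bonded to C7 through a new bond.

Where does H1 go? O1-H1 breaks and N8-H1 forms, with H1 passing from the oxygen to the nitrogen. C7-N8 drops to a single bond, and C6-O1 rises to a double bond.

Which atoms take part at the saddle point? There C7, N8, H1, O1, C6 and C4 form a ring of six atoms.

What is new in the product? It is an open chain. C7 bears two amino groups and one hydrogen, and C6 is now the carbon of a carboxylic acid group, with O1 as its carbonyl oxygen.

Geometries from B3LYP-D3(BJ)/def2-SVP; on them electronic energies in the gas phase, barriers from the separated molecules.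

Between M06-2X/def2-TZVP and ωB97M-V/def2-TZVP this step's barrier moves by -1.1 kcal/mol: from 21.5 kcal/mol to 20.4 kcal/mol. In its class, 130 steps computed alike, the same change comes to +0.6 kcal/mol in the median and to between -0.6 kcal/mol and +1.4 kcal/mol in eight of ten: this step lies under the lower end of that span. The barrier at M06-2X/def2-TZVP with the class's median added came within 1.2 kcal/mol of the barrier at ωB97M-V/def2-TZVP in eight of ten or more of these steps: allow for as much on a next step of the class. On this step itself 21.5 kcal/mol with the median added gives 22.1 kcal/mol, 1.7 kcal/mol from the 20.4 kcal/mol at ωB97M-V/def2-TZVP: outside that allowance; taken as it is, the barrier at M06-2X/def2-TZVP misses that at ωB97M-V/def2-TZVP by 1.1 kcal/mol; this step is itself among the 130 steps counted.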